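Let us put the step on the board as drawn: `C/[C:4](c1ccccc1Cl)=[S+:2]\[O-:1].FC(F)(F)[C:9]#[CH:3]>>C[C@@:4]1(c2ccccc2Cl)[S:2][O:1][CH:3]=[C:9]1C(F)(F)F`. C4 carries a methyl group and an ortho-chlorophenyl ring, and it is double-bonded to S2. S2 bears O1, with a formal positive charge on S2 and a formal negative charge on O1. On the other partner, C9 carries the trifluoromethyl group and C3 carries a hydrogen. The new bonds are C4-C9 and O1-C3. C4-S2 drops to a single bond, and C9-C3 is drawn double in the product. The product is a five-membered ring with sulfur and oxygen next to each other. As drawn, from left to right, this step is a 1,3-dipolar cycloaddition of a sulfine (a thiocarbonyl oxide) to an alkyne.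

What height should we look for? The forecaster reasoned that the trifluoromethyl group would make the alkyne a reasonable partner for the carbon end of the sulfine. It expected two costs against that polarization. The aryl ring would have to twist out of conjugation, and distorting the sulfine toward the transition state should cost a fair amount. The forecaster guessed a barrier from that balance. For the reaction energy, the forecaster reasoned that two sigma bonds would replace the alkyne pi bond and the carbon-sulfur pi bond. It expected a strong carbon-carbon double bond to remain and to help the gain. It thought a weak sulfur-oxygen single bond would hold that gain back. It concluded that the step would be downhill.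

Before any height goes on the board, we fix one convention: barriers are counted from the separated molecules; unless something else is named they are given in electronic energy, in the gas phase, at ωB97M-V/def2-TZVP//B3LYP-D3(BJ)/def2-SVP. The calculation gives a barrier of 18.8 kcal/mol in electronic energy above the separated molecules at ωB97M-V/def2-TZVP//B3LYP-D3(BJ)/def2-SVP in the gas phase. The blind forecast of 20.0 kcal/mol for the barrier in electronic energy above the separated molecules at ωB97M-V/def2-TZVP//B3LYP-D3(BJ)/def2-SVP in the gas phase came out 1.2 kcal/mol too high, which counts as a hit.

The two partners also form a complex on the way in, and that gives us a second place to start the count. Starting there, we have a barrier of 24.9 kcal/mol in electronic energy above the complex of the two partners at ωB97M-V/def2-TZVP//B3LYP-D3(BJ)/def2-SVP in the gas phase.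

Now we ask how far apart the two zeros lie where the geometries were made. Counted from the complex of the two partners the barrier in electronic energy at B3LYP-D3(BJ)/def2-SVP in the gas phase is 9.8 kcal/mol higher than counted from the separated molecules. Keep basis-set superposition in mind: with a double-zeta basis, partners that sit close use each other's basis functions, so the complex and the saddle point both come out a few kcal/mol too low relative to the separated molecules.

Next we leave the structures alone and change the method and the basis. Across the board, keeping the structures of the saddle point and of the minima on both sides as B3LYP-D3(BJ)/def2-SVP gave them, the barrier in electronic energy above the separated molecules in the gas phase is 8.2 kcal/mol at B3LYP-D3(BJ)/def2-SVP, 8.5 kcal/mol at B3LYP-D3(BJ)/6-31G(d), 18.0 kcal/mol at B3LYP-D3(BJ)/def2-TZVP, 22.9 kcal/mol at ωB97X-D/def2-TZVP and 18.8 kcal/mol at ωB97M-V/def2-TZVP. Now we take each shift in turn, starting from the level of the geometries. Going from B3LYP-D3(BJ)/def2-SVP to B3LYP-D3(BJ)/6-31G(d)//B3LYP-D3(BJ)/def2-SVP, in electronic energy in the gas phase, moves the barrier, counted from the separated molecules, by 0.3 kcal/mol, which counts as about the same. Next on the board, going from B3LYP-D3(BJ)/def2-SVP to B3LYP-D3(BJ)/def2-TZVP//B3LYP-D3(BJ)/def2-SVP, in electronic energy in the gas phase, raises the barrier, counted from the separated molecules, by 9.8 kcal/mol. Last on the board, going from B3LYP-D3(BJ)/def2-SVP to ωB97X-D/def2-TZVP//B3LYP-D3(BJ)/def2-SVP, in electronic energy in the gas phase, raises the barrier, counted from the separated molecules, by 14.7 kcal/mol.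

Where does the step lead? The two sides differ by a -56.1 kcal/mol reaction energy in electronic energy between the separate, relaxed molecules of the two sides at ωB97M-V/def2-TZVP//B3LYP-D3(BJ)/def2-SVP in the gas phase. The blind forecast of -32.0 kcal/mol for the reaction energy in electronic energy between the separate, relaxed molecules of the two sides at ωB97M-V/def2-TZVP//B3LYP-D3(BJ)/def2-SVP in the gas phase came out 24.1 kcal/mol too high. The path ends with a -49.7 kcal/mol reaction energy in electronic energy between the minima at the two ends of the path at ωB97M-V/def2-TZVP//B3LYP-D3(BJ)/def2-SVP in the gas phase. The geometries' own method has a -56.1 kcal/mol reaction energy in electronic energy between the minima at the two ends of the path at B3LYP-D3(BJ)/def2-SVP in the gas phase.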